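`C=CC[N:8]=[N+:1]=[N-:3].Fc1cccc([C:7]#[CH:6])c1>>C=CC[n:8]1[n:1][n:3][c:7](-c2cccc(F)c2)[cH:6]1`

`C=CC[N:8]=[N+:1]=[N-:3].c1coc([C:7]#[CH:6])n1>>C=CC[n:8]1[n:1][n:3][c:7](-c2ncco2)[cH:6]1`

The two reactions drawn here belong to one class: read from left to right, each is a 1,3-dipolar cycloaddition of an azide to an alkyne.

A single group separates the two structures: the substituent on C7 of the alkyne, a 3-fluorophenyl ring in the 3-fluorophenyl member and an oxazol-2-yl ring in the oxazol-2-yl member. The azide is the same molecule in both, allyl azide, a chain of N8, N1 and N3 with the allyl group on N8; N1 carries the formal positive charge and N3 the formal negative charge. The alkyne is terminal in both: C6 carries the hydrogen, C7 carries the ring substituent, and C6-C7 is the triple bond. In both members two bonds form, N8-C6 and N3-C7, and the drawing shows no bond that breaks. The varied group therefore sits directly on a reacting atom, C7, the atom at which N3-C7 forms. The 3-fluorophenyl group is a benzene ring joined to C7 through one ring carbon, with the fluorine on the ring carbon two bonds away from that point of attachment. The oxazol-2-yl group is a five-membered ring holding one oxygen and one nitrogen, joined to C7 through the ring carbon between them. Each product holds a five-membered triazole ring of N8, N1, N3, C7 and C6, with the allyl group on N8, the hydrogen on C6 and the varied group on C7. The carbon-carbon double bond of the allyl group stands unchanged in both products.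

The barriers are told at B3LYP-D3(BJ)/def2-SVP, in the gas phase, all of them; no lower barrier is named where the two lie within 1.0 kcal/mol; both kinds of energy rest on the geometries computed at B3LYP-D3(BJ)/def2-SVP, and the harmonic frequencies are computed there too; both members' barriers are counted from the separated molecules; for the free energies every molecule counts as an ideal gas at 1 atm and 298.15 K; at the saddle point the two molecules move as one: of two molecules' translation and rotation only one molecule's is left, and the free energy counts that loss where the electronic energy does not.

For the 3-fluorophenyl member the barrier in electronic energy is 14.1 kcal/mol, for the oxazol-2-yl member it is 13.0 kcal/mol; between the two lies a gap of 1.1 kcal/mol, the oxazol-2-yl member being the lower.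

In free energy the barrier is 27.0 kcal/mol for the 3-fluorophenyl member and 25.6 kcal/mol for the oxazol-2-yl member: the oxazol-2-yl member has the lower one, by 1.4 kcal/mol.

With the change of the kind of energy the 3-fluorophenyl member's barrier moves by +12.9 kcal/mol and the oxazol-2-yl member's by +12.6 kcal/mol; the oxazol-2-yl member's barrier less the 3-fluorophenyl member's makes a gap of -1.1 kcal/mol before the change and of -1.4 kcal/mol after, a move of 0.3 kcal/mol.

Across 420 counted pairs of 327 reactions in this class, the sizes of the moves have these medians: 12.5 kcal/mol for a barrier, 0.5 kcal/mol for a gap; for eight of ten gaps the move is 1.0 kcal/mol or less; where the gap is called in electronic energy, in 226 pairs, the order holds in free energy in 165, turns in 3 and is too close to call in 58; this pair is one of those counted.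

When a further pair of the class is taken up, the estimate of the gap in free energy is the gap in electronic energy, to within 1.0 kcal/mol in eight cases of ten; a barrier by itself moves by 12.5 kcal/mol in the median, at least twice as far as a gap (0.5 kcal/mol); these numbers leave aside how near the harmonic treatment comes to the truth.

This pair's gap moves by 0.3 kcal/mol, within the 1.0 kcal/mol that eight of ten keep; the oxazol-2-yl member has the lower barrier in electronic energy and in free energy alike: the order holds.

How often such an estimate holds was counted on some computed cases of the class; for further cases it may hold less often.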